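`C[C:6]([CH3:2])=[C:3](C)[N-:4][N+:5]#[C:9]c1cc(F)cc(F)c1`

I start with what is drawn. C9 carries a phenyl ring with two fluorines, and it is triply bonded to N5. N5 bears the positive charge. N4, next to it, bears the negative charge and is joined to C3. C3 holds one methyl group and is double-bonded to C6. C6 holds two methyl groups. One of those methyl carbons is C2, and H2 is one of its hydrogens.

Here is the step as drawn: `C[C:6]([CH3:2])=[C:3](C)[N-:4][N+:5]#[C:9]c1cc(F)cc(F)c1>>C[C:6](=[CH2:2])/[C:3](C)=[N:4]\[N:5]=[CH:9]\c1cc(F)cc(F)c1`.

The step drawn here, read from left to right, is a [1,6] shift of hydrogen from a methyl group, cis to the dipole on the far carbon of the vinyl group, to the nitrile carbon of an N-vinyl nitrile imine, giving an azine. This shift is one of two rival steps of this nitrile imine, and this calculation does not show it to beat the other, ring closure to a 4H-pyrazole.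

I compare the two ends. H2 moves from C2 to C9, so H2-C2 breaks and H2-C9 forms. C2-C6 rises to a double bond, C3-N4 rises to a double bond, C6-C3 drops to a single bond, and N5-C9 drops to a double bond.

Now my questions. How high is the barrier? What happens to that number when I change the kind of energy? From which point do I count it?

I fix the convention now: energies are given in electronic energy at ωB97M-V/def2-TZVP//B3LYP-D3(BJ)/def2-SVP in the gas phase and a barrier is counted from the reactant at its lowest located minimum, unless something else is named.

The saddle point of this step stands at a barrier of 23.0 kcal/mol at ωB97M-V/def2-TZVP//B3LYP-D3(BJ)/def2-SVP in the gas phase, in electronic energy, above the reactant at its lowest located minimum.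

I go through the kinds of energy in turn. The calculation gives a barrier of 20.4 kcal/mol at ωB97M-V/def2-TZVP//B3LYP-D3(BJ)/def2-SVP in the gas phase, in electronic energy with zero-point energy, above the reactant at its lowest located minimum.

I move on to enthalpy. Here the step has a barrier of 19.4 kcal/mol at ωB97M-V/def2-TZVP//B3LYP-D3(BJ)/def2-SVP in the gas phase, in enthalpy, above the reactant at its lowest located minimum.

Then comes free energy, with harmonic modes. I write down a barrier of 23.0 kcal/mol at ωB97M-V/def2-TZVP//B3LYP-D3(BJ)/def2-SVP in the gas phase, in free energy (harmonic, 1 atm), above the reactant at its lowest located minimum.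

The treatment of low modes is next. With it, I note a barrier of 22.0 kcal/mol at ωB97M-V/def2-TZVP//B3LYP-D3(BJ)/def2-SVP in the gas phase, in free energy (low modes after Grimme, 1 atm), above the reactant at its lowest located minimum.

One setting remains. For a dissolved species, the standard state of a free energy is the reference concentration to which its value refers. I switch to that reference and keep harmonic modes, which brings a barrier of 23.0 kcal/mol at ωB97M-V/def2-TZVP//B3LYP-D3(BJ)/def2-SVP in the gas phase, in free energy (harmonic, 1 M), above the reactant at its lowest located minimum.

I make the same switch with the low modes after Grimme, and I note a barrier of 22.0 kcal/mol at ωB97M-V/def2-TZVP//B3LYP-D3(BJ)/def2-SVP in the gas phase, in free energy (low modes after Grimme, 1 M), above the reactant at its lowest located minimum.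

Now the starting point. Every barrier so far starts from the reactant at its lowest located minimum. The path begins at a minimum of its own at the reactant end. From that second zero, the step has a barrier of 20.7 kcal/mol at ωB97M-V/def2-TZVP//B3LYP-D3(BJ)/def2-SVP in the gas phase, in electronic energy, above the minimum at the reactant end of the path.

Finally, I look at where the step leads, the azine `C=C(C)/C(C)=N\N=C\c1cc(F)cc(F)c1`.

It has a reaction energy of -25.6 kcal/mol at B3LYP-D3(BJ)/def2-SVP in the gas phase, in electronic energy, between the minima at the two ends of the path.

The step shows a reaction energy of -33.0 kcal/mol at ωB97M-V/def2-TZVP//B3LYP-D3(BJ)/def2-SVP in the gas phase, in electronic energy, between the minima at the two ends of the path.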